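A: The bonds to make and break, as drawn in `C[C:2]([C-:6](C#N)[N+:7](C1OCCO1)=[CH2:8])=[O:5]>>C[C:2]1=[C:6](C#N)[N:7](C2OCCO2)[CH2:8][O:5]1`: C8-O5 forms, and no bond breaks outright.

B: One new bond, then. What happens to the bonds around it?

A: N7-C8 drops to a single bond. C2-O5 drops to a single bond. C6-C2 rises to a double bond.

B: And the formal charges?

A: The reactant carries a negative charge on C6 and a positive charge on N7. The product is drawn neutral at both atoms. C8 is the methylene end on N7, and O5 is the oxygen of the acetyl group on C2. The cyano group stays on C6 throughout, and the dioxolane ring stays on N7.

A: The step drawn here, read from left to right, is a ring closure of an acyl azomethine ylide to a 4-oxazoline.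

B: Three questions, then. How high is the barrier? From which point is it counted? How far does the figure move when the method changes on the same geometries?

A: For everything that comes next, unless the sentence names something else, read every energy as electronic energy at ωB97M-V/def2-TZVP on geometries from B3LYP-D3(BJ)/def2-SVP in the gas phase and every barrier as measured from the reactant at its lowest located minimum. The step has a barrier of 4.6 kcal/mol above the reactant at its lowest located minimum, in electronic energy at ωB97M-V/def2-TZVP//B3LYP-D3(BJ)/def2-SVP in the gas phase.

B: There is one molecule here and no pair of partners. What does the count give from the minimum that the path itself starts in?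

A: From that starting point, the step has a barrier of 4.6 kcal/mol above the minimum at the reactant end of the path, in electronic energy at ωB97M-V/def2-TZVP//B3LYP-D3(BJ)/def2-SVP in the gas phase.

B: Now the methods. What does each one give for the saddle point?

A: In the calculation, one set of structures, the saddle point and the minima on both sides as optimised at B3LYP-D3(BJ)/def2-SVP, gives a barrier in electronic energy above the reactant at its lowest located minimum in the gas phase of 6.6 kcal/mol at B3LYP-D3(BJ)/def2-SVP, 5.9 kcal/mol at B3LYP-D3(BJ)/def2-TZVP, 7.5 kcal/mol at M06-2X/6-31G(d), 5.3 kcal/mol at PBE0-D3(BJ)/def2-SVP and 4.6 kcal/mol at ωB97M-V/def2-TZVP.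

B: Take them one at a time against the level that made the geometries. What does the triple-zeta basis do?

A: Set against B3LYP-D3(BJ)/def2-SVP, B3LYP-D3(BJ)/def2-TZVP//B3LYP-D3(BJ)/def2-SVP moves the barrier, counted from the reactant at its lowest located minimum, by 0.7 kcal/mol: the two values count as about the same; both barriers are in electronic energy in the gas phase.

B: And the Minnesota functional?

A: Set against B3LYP-D3(BJ)/def2-SVP, M06-2X/6-31G(d)//B3LYP-D3(BJ)/def2-SVP moves the barrier, counted from the reactant at its lowest located minimum, by 0.9 kcal/mol: the two values count as about the same; both barriers are in electronic energy in the gas phase.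

B: And the remaining hybrid?

A: Set against B3LYP-D3(BJ)/def2-SVP, PBE0-D3(BJ)/def2-SVP//B3LYP-D3(BJ)/def2-SVP lowers the barrier, counted from the reactant at its lowest located minimum, by 1.3 kcal/mol; both barriers are in electronic energy in the gas phase.

B: Where does the step lead?

A: The step has a reaction energy that comes to -16.0 kcal/mol between the minima at the two ends of the path, in electronic energy at ωB97M-V/def2-TZVP//B3LYP-D3(BJ)/def2-SVP in the gas phase. It also has a reaction energy that comes to -8.7 kcal/mol between the minima at the two ends of the path, in electronic energy at B3LYP-D3(BJ)/def2-SVP in the gas phase.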